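Start with what you can read off the two drawings. In `COCc1ccc[n:7]c1` the reacting atom is the ring nitrogen N7, which has a ring carbon bonded on each side and carries no group of its own. One of those two neighbours is bonded in turn to the ring carbon that bears the methoxymethyl group, which places that group two ring bonds away from N7. That ring has six members. The oxygen of the methoxymethyl group stands between two carbons, a methyl carbon and the methylene carbon on the ring.

In `C1CC1[CH2:2][Br:3]` the reacting carbon is C2, a methylene end that carries Br3 on one side and a cyclopropyl group on the other. The carbon ring of that group has three members. Neither partner carries a charge as drawn.

Put the two side by side and you have the step: `COCc1ccc[n:7]c1.C1CC1[CH2:2][Br:3]>>COCc1ccc[n+:7]([CH2:2]C2CC2)c1.[Br-:3]`. The step drawn here, read from left to right, is a Menshutkin-type alkylation of an azine at nitrogen by an alkyl halide.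

Read the two sides against each other and you see what must change. N7-C2 forms and C2-Br3 breaks. Br3 leaves as a bromide ion, and N7 carries a formal positive charge on the right-hand side. The cation there keeps the methoxymethyl group on its ring carbon, and C2 stays joined to its cyclopropyl group. Every other bond in the drawing stays as it is.

You need two conventions for the numbers you are about to meet. The level is B3LYP-D3(BJ)/ma-def2-SVP (with p functions on hydrogen) in a conductor-like polarizable continuum model of acetonitrile and the energies are given in electronic energy, unless something else is named; a barrier is counted from the complex of the two partners; the geometries were optimised in that medium too. The bond orders are of Wiberg's kind, in the IAO basis and the charges are IAO charges.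

The path runs in one stage.

Walk it from the reactant side, and keep your eye on N7, C2 and Br3. Where does the transition state lie? The transition state lies at 41% of the stretch of the path in which the bonds change. Look at N7-C2 and C2-Br3 at that spot. At 41% of the stretch of the path in which the bonds change the electronic energy at B3LYP-D3(BJ)/ma-def2-SVP (with p functions on hydrogen) in a conductor-like polarizable continuum model of acetonitrile is 13.5 kcal/mol above the complex of the two partners, with N7-C2 at 2.37 Å (bond order 0.21), C2-Br3 at 2.56 Å (0.43).

How far have the bond changes come at this transition state? Judged by how far the bond changes have come at the transition state, 38% on average (under 40% early, over 60% late), the transition state is early; the per cent of the stretch says where it lies on the way, which is another measure.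

And how high is the climb to it? The calculation gives a 13.5 kcal/mol barrier in electronic energy above the complex of the two partners at B3LYP-D3(BJ)/ma-def2-SVP (with p functions on hydrogen) in a conductor-like polarizable continuum model of acetonitrile. Beside it stands an 18.5 kcal/mol barrier in electronic energy above the complex of the two partners at ωB97M-V/def2-TZVP//B3LYP-D3(BJ)/ma-def2-SVP (with p functions on hydrogen) in a conductor-like polarizable continuum model of acetonitrile.

Now stay with N7-C2 and C2-Br3 and go on toward the product side of the path.

At 99% of the stretch of the path in which the bonds change the electronic energy at B3LYP-D3(BJ)/ma-def2-SVP (with p functions on hydrogen) in a conductor-like polarizable continuum model of acetonitrile is 9.9 kcal/mol below the complex of the two partners, with N7-C2 at 1.63 Å (bond order 0.84), C2-Br3 at 3.20 Å (0.03). The point at 99% of that stretch is not the path's end: its energy stands 12.4 kcal/mol above the minimum at the product end of the path. The calculation finds a -22.3 kcal/mol reaction energy in electronic energy between the minima at the two ends of the path at B3LYP-D3(BJ)/ma-def2-SVP (with p functions on hydrogen) in a conductor-like polarizable continuum model of acetonitrile.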